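Student: If someone sees only the structures of this step, how close can they come to its barrier and its transition state?

Tutor: Let us begin with what the forecaster could see, and what not. It could see the drawn structures, the bonds that change, the level, the medium and what was asked. It could not see a single number of the calculation. Here is the step as drawn: `CC(=O)[CH:4]=[N+:8]=[N-:3].COC(=O)C[C:7](C)=[CH2:2]>>COC(=O)C[C@@:7]1(C)[N:3]=[N:8][C@H:4](C(C)=O)[CH2:2]1`. As drawn, from left to right, this step is a 1,3-dipolar cycloaddition of a diazo compound to an alkene. Partner A is `CC(=O)[CH:4]=[N+:8]=[N-:3]`, which bears N3, C4 and N8, and partner B is `[CH2:2]=[C:7](C)CC(=O)OC`, which bears C2 and C7.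

Read the drawing atom by atom. In partner A, C4 carries a hydrogen and the acetyl group and is drawn double-bonded to N8, and N8 is drawn double-bonded to N3. In partner B, C7 carries a methyl group and a methylene that leads to the methyl ester, and it is drawn double-bonded to the terminal carbon C2. Two bonds form, C4-C2 and N3-C7, and they close a five-membered ring of C4, C2, C7, N3 and N8. As drawn, C4-N8 drops to a single bond and C2-C7 drops to a single bond.

From these structures the forecaster reasoned that C4 would be the nucleophilic end of partner A. The forecaster argued that the acetyl group would temper that end by pulling electron density away. The forecaster judged that C2 would be the exposed and electron-rich end of partner B, and it expected a short C4-C2 contact. The forecaster reasoned that C7 would be shielded by its two substituents, and it expected the N3-C7 contact to be much longer than the C4-C2 contact. The forecaster thought that the acetyl group, the alkene without an activating substituent and the new quaternary carbon would all push the barrier up. With one forming bond so unfinished, the transition state should sit early on the path.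

Student: And what does the calculation say about those two contacts?

Tutor: Take the carbon-carbon contact to begin with. The optimised saddle point has a C4-C2 distance of 2.22 Å at the transition state. The forecast of 2.20 Å for C4-C2 came out 0.02 Å too short, which counts as a hit. Across the ring, the nitrogen-carbon contact comes to an N3-C7 distance of 2.22 Å. The forecast of 2.65 Å for N3-C7 came out 0.43 Å too long. For scale, the product end of the path has a C4-C2 distance of 1.54 Å at the product end of the path and an N3-C7 distance of 1.51 Å.

Student: How far have those bonds come by then?

Tutor: The charges are IAO charges and the bond orders are of Wiberg's kind, in the IAO basis, at B3LYP-D3(BJ)/def2-SVP. The saddle point shows C4-C2 with a bond order of 0.36 at the transition state and N3-C7 with a bond order of 0.31. C4-C2 has covered 37% of the way to its product bond order, and N3-C7 has covered 33% of the way to its product bond order. The two forming bonds have made 35% of their change in bond order on average. The blind forecast that the transition state would be early holds: the saddle point is early. C4-C2 and N3-C7 are about equally far along at the transition state. Along the whole path, the path runs in one stage.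

Student: Then how high is the barrier?

Tutor: The frontier orbitals come in here: the gap from the HOMO of partner B to the LUMO of partner A at B3LYP-D3(BJ)/def2-SVP, 4.6 eV, is smaller than the gap from the HOMO of partner A to the LUMO of partner B at B3LYP-D3(BJ)/def2-SVP, 6.9 eV. For the energies, the level is B3LYP-D3(BJ)/def2-TZVP//B3LYP-D3(BJ)/def2-SVP in the gas phase, the energies are given in electronic energy and a barrier is counted from the complex of the two partners, unless something else is named. Bending the two partners into their saddle-point shapes has a price: the electronic distortion energy of partner B at B3LYP-D3(BJ)/def2-SVP in the gas phase, 8.2 kcal/mol, is smaller than that of partner A, 23.4 kcal/mol. Against that price stands an electronic interaction energy of -16.6 kcal/mol between the two distorted partners at the transition state at B3LYP-D3(BJ)/def2-SVP in the gas phase. Between the two ends of the path, the calculation finds a -17.2 kcal/mol reaction energy in electronic energy between the minima at the two ends of the path at B3LYP-D3(BJ)/def2-TZVP//B3LYP-D3(BJ)/def2-SVP in the gas phase. The climb to the saddle point comes out as a barrier that comes to 22.0 kcal/mol in electronic energy above the complex of the two partners at B3LYP-D3(BJ)/def2-TZVP//B3LYP-D3(BJ)/def2-SVP in the gas phase. The blind forecast of 21.0 kcal/mol for the barrier in electronic energy above the complex of the two partners at B3LYP-D3(BJ)/def2-TZVP//B3LYP-D3(BJ)/def2-SVP in the gas phase came out 1.0 kcal/mol too low, which counts as a hit. B3LYP-D3(BJ)/def2-TZVP puts this step's reaction energy too high: on the same geometries ωB97M-V/def2-TZVP gives -28.9 kcal/mol.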